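In `c1ccc(O/[C:2]([CH3:7])=[CH:4]/[CH:5]=[O:8])cc1>>c1ccc(O[C:2](=[CH2:7])/[CH:4]=[CH:5]\[OH:8])cc1`, the H7-O8 bond has to be made and the H7-C7 bond has to be broken. As drawn, from left to right, this step is a [1,5] sigmatropic shift of hydrogen from a methyl group, cis to the carbonyl group, to the oxygen of an enone or enal, giving a dienol. The reactant is `[CH3:7]/[C:2](=[CH:4]\[CH:5]=[O:8])Oc1ccccc1`, an enal with the five-atom chain C7, C2, C4, C5, O8. C7 is the methyl carbon, bearing H7 and two other hydrogens, and it is attached to C2. Besides C7, C2 carries the oxygen of a phenoxy group and is joined to C4 by a double bond. C4 bears one hydrogen and is linked by a single bond to C5, the aldehyde carbon, which bears one hydrogen and is doubly bonded to O8. H7 passes from C7 to O8. C7-C2 rises to a double bond, C2-C4 drops to a single bond, C4-C5 rises to a double bond, and C5-O8 drops to a single bond. The product `[CH2:7]=[C:2](/[CH:4]=[CH:5]\[OH:8])Oc1ccccc1` has a methylene end at C7 and a hydroxyl group at O8. Barriers from the reactant at its lowest located minimum, in electronic energy, in the gas phase, on geometries optimised at B3LYP-D3(BJ)/def2-SVP. +0.5 kcal/mol: by so much this step's barrier moves from M06-2X/def2-TZVP, 28.5 kcal/mol, to ωB97M-V/def2-TZVP, 29.0 kcal/mol. The moves of 225 steps computed alike in its class have the median +0.5 kcal/mol; eight of ten of those steps lie between +0.2 kcal/mol and +0.8 kcal/mol: this step lies inside that span. The ωB97M-V/def2-TZVP barrier of a next step computed alike is estimated from its M06-2X/def2-TZVP barrier by adding the class's median, and 0.3 kcal/mol is the allowance: it held in eight of ten or more of these steps. Left as they are, this step's two barriers are 0.5 kcal/mol apart; adding the median gives 29.0 kcal/mol and leaves 0.0 kcal/mol: within the allowance. This step is one of the 225 steps counted.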